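Student: How high is the barrier of this step, and is there one single number for it?

Tutor: Take the drawn reaction first: `[O-:9][c:8]1nc2ccccc2c(Sc2cc(C)cc(c2)C)c1[N+](=O)[O-].[CH3:7][Br:6]>>S(c1cc(C)cc(C)c1)c1c([c:8](nc2c1cccc2)[O:9][CH3:7])[N+](=O)[O-].[Br-:6]`. In the substrate, O9 carries the negative charge and sits on C8. The neighbours of C8 are the ring nitrogen and a ring carbon that bears the nitro group. In the bromomethane, C7 carries three hydrogens and Br6. Between the two sides, O9-C7 forms and C7-Br6 breaks, and bromide stands alone in the products.

The change drawn is an SN2 attack on an alkyl halide by an aryloxide.

Three things are open. How high does the saddle point lie? What happens to that height when the kind of energy changes? And from where is it counted?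

Let us fix the convention for the first answer: the measure is gas-phase electronic energy, from the isolated molecules, where nothing else is named. A neural network potential named OrbMol v2 gave coordinates and energies. On that footing, the calculation gives this step a barrier of 6.3 kcal/mol, in electronic energy, above the separated molecules. The path was traced from a single starting conformer.

Now the kind of energy. The free energy here treats low modes after Grimme: the entropy of each vibration lies between that of a harmonic oscillator and that of a free rotor, and the softer the vibration, the closer it comes to the rotor, while zero-point energy and enthalpy stay harmonic. With this treatment, the step has a barrier of 18.2 kcal/mol, in free energy (298 K and 1 atm, Grimme's treatment of low modes), above the separate molecules. In free energy, the barrier from the isolated molecules stands 11.9 kcal/mol higher than in electronic energy.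

What about the zero of the count? Two partners offer two choices: the separate molecules, or the minimum that the partners form with each other. Taking that second zero, the same saddle point has a barrier of 16.0 kcal/mol, in electronic energy, above the two partners' complex. Counting from the partners' complex instead of the separate molecules puts 9.7 kcal/mol on the electronic barrier. In free energy, the saddle point has a barrier of 17.7 kcal/mol, in free energy, above the complex of the two partners. The potential imitates ωB97M-V/def2-TZVPD.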